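`C[Si](C)(C)[N:4]=[N+:2]=[N-:1].CO[C:7](C)=[CH2:9]>>CO[C@:7]1(C)[N:1]=[N:2][N:4]([Si](C)(C)C)[CH2:9]1`

`C[Si](C)(C)[N:4]=[N+:2]=[N-:1].C[C:7](C)=[CH2:9]>>C[Si](C)(C)[N:4]1[N:2]=[N:1][C:7](C)(C)[CH2:9]1`

The two reactions drawn here belong to one class: read from left to right, each is a 1,3-dipolar cycloaddition of an azide to an alkene.

Both the methoxy member and the methyl member start from the same azide, trimethylsilyl azide, in which N4 carries the silicon, N2 is the central nitrogen and N1 is the free end. The two alkenes share one layout: C9 is a bare methylene end, and C7, at the other end of the double bond, carries a methyl group and one further group. Two bonds form in each reaction: N4-C9 joins the silylated nitrogen to the methylene end, and N1-C7 joins the free end of the azide to the substituted carbon. No bond is drawn as breaking outright. N4-N2 drops to a single bond, and C9-C7 drops to a single bond. The one group that is changed is the further group on C7: a methoxy group in the methoxy member, whose alkene is an enol ether, and a second methyl group in the methyl member, whose alkene is isobutene. This group sits directly on C7, an atom that takes on a new bond. Each product is a five-membered ring of N4, N2, N1, C7 and C9, with a double bond between N1 and N2, the silyl group still on N4, and C7 a saturated carbon that keeps both its substituents.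

The two barriers have the same kind of zero: the separated molecules; the level B3LYP-D3(BJ)/def2-SVP and the gas phase apply to every barrier here; no lower barrier is named where the two lie within 1.0 kcal/mol; both kinds of energy rest on the geometries computed at B3LYP-D3(BJ)/def2-SVP, and the harmonic frequencies are computed there too; the zero-point-corrected energy is the electronic energy plus the zero-point energy of the harmonic vibrations.

In electronic energy, the methoxy member has a barrier of 23.5 kcal/mol and the methyl member one of 18.9 kcal/mol; the methyl member's is the lower by 4.6 kcal/mol.

For the methoxy member the barrier in the zero-point-corrected energy is 24.1 kcal/mol, for the methyl member it is 19.8 kcal/mol; between the two lies a gap of 4.3 kcal/mol, the methyl member being the lower.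

With the change of the kind of energy the methoxy member's barrier moves by +0.6 kcal/mol and the methyl member's by +0.9 kcal/mol; with its sign, as the methyl member's barrier less the methoxy member's, the gap reads -4.6 kcal/mol and then -4.3 kcal/mol: a move of 0.3 kcal/mol.

Among 837 counted pairs that 758 reactions of the class form, the same change of the kind of energy moves a barrier by 1.2 kcal/mol in the median and a pair's gap by 0.1 kcal/mol, sizes without sign; eight of ten gaps move by 0.2 kcal/mol or less; the order that is called in electronic energy, in 487 pairs, stands in the zero-point-corrected energy in 466, is turned round in none and is too close to call in 21; the class's count takes in this pair too.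

Turning to a further pair of the class, the gap in the zero-point-corrected energy is usually found within 0.2 kcal/mol of the gap in electronic energy; the barriers themselves move at least twice as far: 1.2 kcal/mol in the median against 0.1 kcal/mol; these numbers leave aside how near the harmonic treatment comes to the truth.

This pair's gap moves by 0.3 kcal/mol, beyond the allowance of 0.2 kcal/mol; the methyl member has the lower barrier in electronic energy and in the zero-point-corrected energy alike: the order holds.

How often such an estimate holds was counted on some computed cases of the class; for further cases it may hold less often.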